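I start with what is drawn. The reactant is `[H]/N=[C:4](\C)[CH:5](C)[C-:3]=[NH2+:6]`. C4 is an imine carbon. It carries a methyl group and a double bond to a nitrogen that holds one hydrogen. C5 is bonded to C4. C5 carries a methyl group and one hydrogen. On its other side C5 is bonded to C3. C3 is drawn with a negative formal charge and a double bond to N6. N6 holds two hydrogens and a positive formal charge.

Now the product, `[H]/N=[C:4](C)/[C:3]([NH2:6])=[CH:5]/C`. The imine carbon C4 is attached to C3 there. C3 keeps N6, now drawn as a plain amino group, and both formal charges are gone. C5 keeps its methyl group and its hydrogen.

I list the changes. C3-C4 forms. C4-C5 breaks. C3-N6 drops to a single bond. C3-C5 rises to a double bond. So the whole imine group moves from one carbon to its neighbour. C3, C4 and C5 are the reacting carbons, and at the transition state the reacting atoms form a ring of three atoms.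

My questions are these. How high is the climb? Where on the path does the transition state lie? Does the new bond to C4 run ahead of the old one, or the reverse? Does the path have an intermediate stop?

I need conventions. For bonds: by bond order is meant the Wiberg bond order in the IAO basis. For energies: what follows is electronic energy at B3LYP-D3(BJ)/def2-SVP in the gas phase wherever nothing else is named, with each barrier counted from the minimum at the reactant end of the path.

I walk from the reactant end and watch C4 and its two partners. The calculation gives a first point to look at: at 26% of the stretch of the path in which the bonds change the electronic energy at B3LYP-D3(BJ)/def2-SVP in the gas phase is 22.3 kcal/mol above the minimum at the reactant end of the path, with C3-C4 at 1.93 Å (bond order 0.29), C4-C5 at 1.65 Å (0.79).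

Next I look for the top. In the calculation, the transition state comes at 45% of the stretch of the path in which the bonds change. Judged by how far the bond changes have come, the transition state is central. The climb comes out as a 28.1 kcal/mol barrier in electronic energy above the minimum at the reactant end of the path at B3LYP-D3(BJ)/def2-SVP in the gas phase. On the same geometries the calculation gives a 31.4 kcal/mol barrier in electronic energy above the minimum at the reactant end of the path at ωB97M-V/def2-TZVP//B3LYP-D3(BJ)/def2-SVP in the gas phase.

Which of the two bonds at C4 has come further there? The calculation says that at the transition state, C3-C4 is further along than C4-C5. The midpoints are given too: C3-C4 is half changed at 40% of the stretch of the path in which the bonds change, and C4-C5 is half changed at 51% of that stretch.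

Is there a stop on the way? In the calculation, the path has a single stage.

Now I go to the product end and look at the same two distances once again. The calculation gives this end point: at 99% of the stretch of the path in which the bonds change the electronic energy at B3LYP-D3(BJ)/def2-SVP in the gas phase is -1.9 kcal/mol above the minimum at the reactant end of the path, with C3-C4 at 1.51 Å (bond order 0.99), C4-C5 at 2.21 Å (0.09).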